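A: The problem as set: for the step `C=[C:4](C/[N:3]=[C:7](/C)O)[NH2:8]>>C=[C:4]1C[N:3]1[C:7](C)(O)[NH2:8]`, how high is the barrier, and what is the reaction energy? The convention: unless something else is named, an energy here is an electronic energy at B3LYP-D3/TZVP in the gas phase, and a barrier is counted from the reactant as the data set optimised it on its own. The energies are the RGD1 data set's own, at B3LYP-D3/TZVP; the set assigned the saddle point to this reaction with a trained classifier and reports no path followed from it at a DFT level; bond orders and charges are ours, at B3LYP-D3(BJ)/def2-SVP on the data set's geometries.

B: Begin with the drawings. What is bonded to what?

A: In the reactant, C4 is an alkene carbon that bears the amino nitrogen N8 and a methylene group. That methylene carries N3, which is doubly bonded to C7. C7 bears a methyl and a hydroxyl group. In the product, N8 stands on C7, and N3 is bonded to C4.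

B: So which bonds change?

A: C7-N8 forms and C4-N3 forms, while C4-N8 breaks. C7-N3 drops to a single bond. The new C4-N3 bond closes a three-membered ring of C4, the methylene carbon and N3. The reacting atoms N3, C4, N8 and C7 make a ring of four atoms at the transition state.

B: What would one say about the height of the barrier with only the drawings at hand?

A: The forecaster reasoned that a trigonal alkene carbon should be a poor place for a displacement. It reasoned that the amino group would leave poorly. The forecaster pictured all the reacting atoms held close while the small ring closes, and it expected a barrier above that of an ordinary addition or proton shift.

B: And the calculation?

A: The calculation gives a barrier of 86.0 kcal/mol in electronic energy at B3LYP-D3/TZVP in the gas phase (above the reactant as the data set optimised it on its own). On the height: the blind forecast of 58.0 kcal/mol for the barrier in electronic energy at B3LYP-D3/TZVP in the gas phase (above the reactant as the data set optimised it on its own) came out 28.0 kcal/mol too low.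

B: Now the two forming bonds at the saddle point. What was expected there?

A: The forecaster expected both forming bonds to be long and roughly synchronous. It guessed that C7-N8 would be somewhat the longer of the two.

B: What lengths does the saddle point show?

A: The calculated geometry has C7-N8 at 1.50 Å and C4-N3 at 1.84 Å and C4-N8 at 1.90 Å at the transition state. For the amino transfer, the forecast of 2.05 Å for C7-N8 came out 0.55 Å too long. For the ring closure, the forecast of 1.95 Å for C4-N3 came out 0.11 Å too long, which counts as a hit. The guess that C7-N8 would be the longer of the two forming bonds did not hold.

B: Lengths are one measure. How far has each bond come in bond order?

A: A word on the scheme: by bond order is meant the Wiberg bond order in the IAO basis, by charge the IAO charge, at B3LYP-D3(BJ)/def2-SVP on the data set's geometries. On the bond to C7: C7-N8 has made 89% of its change in bond order at the transition state. On the ring bond: C4-N3 has made 51% of its change in bond order. On the breaking bond: C4-N8 has made 59% of its change in bond order.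

B: And the comparison of the two new bonds?

A: The calculation says that at the transition state, C7-N8 is further along than C4-N3, and that C7-N8 is further along than C4-N8 at the transition state. The two forming bonds are less synchronous than the forecaster expected. The former double bond appears as C7-N3 with a bond order of 1.06 at the transition state.

B: Where does that place the saddle point between the two sides?

A: On the position, the saddle point is late, and on average the three forming and breaking bonds stand at 66% of their change in bond order at the transition state.

B: That leaves the reaction energy, and the way back.

A: For the two sides the calculation gives a reaction energy of 32.1 kcal/mol in electronic energy at B3LYP-D3/TZVP in the gas phase (between the molecules of the two sides, each as the data set optimised it on its own). For the back reaction it gives a reverse barrier of 53.8 kcal/mol in electronic energy at B3LYP-D3/TZVP in the gas phase (above the product as the data set optimised it on its own).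

Answer: a barrier of 86.0 kcal/mol in electronic energy at B3LYP-D3/TZVP in the gas phase (above the reactant as the data set optimised it on its own); a reaction energy of 32.1 kcal/mol in electronic energy at B3LYP-D3/TZVP in the gas phase (between the molecules of the two sides, each as the data set optimised it on its own).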